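`[Pd+:5](<-[OH:8][B-:6](O)([OH:3])[c:2]1cccs1)([c:7]1n(nnc1C(OCC)=O)[C@@H]1O[C@H](COC(C)=O)[C@H]([C@H]1OC(=O)C)OC(=[O:4])C)<-[P:1](C)(C)C`

The groups next to the metal are a phosphorus donor, a triazole ring held through C7, and a boronate held through its hydroxyl oxygen O8, as this step shows: `[Pd+:5](<-[OH:8][B-:6](O)([OH:3])[c:2]1cccs1)([c:7]1n(nnc1C(OCC)=O)[C@@H]1O[C@H](COC(C)=O)[C@H]([C@H]1OC(=O)C)OC(=[O:4])C)<-[P:1](C)(C)C>>[Pd:5](<-[P:1](C)(C)C)([c:2]1cccs1)([c:7]1c(C(OCC)=O)nnn1[C@H]1[C@H](OC(C)=O)[C@@H]([C@H](O1)COC(C)=O)OC(=[O:4])C)<-[OH:8][B:6](O)[OH:3]`. Coordinates and energies were computed with OrbMol v2, a neural network potential. Pd5 carries trimethylphosphine through P1. The triazole ring carries an ethyl ester on the carbon beside C7, and the nitrogen on the other side of C7 bears a sugar ring. That sugar ring has an oxygen within it and acetate groups around it, one of them on its side chain, and O4 is the carbonyl oxygen of one of these acetates. Boron B6 holds hydroxyl groups, among them O8 and the one bearing H3, together with a thiophene ring attached through C2. In kind, the step is a transmetalation from a bound boronate. The thiophene ring is the group in motion: C2 leaves B6 for Pd5. This is a single step of the cycle, from a complex treated as already formed. Does C2 touch the metal before the step begins? The drawing leaves it out, but C2 bridges B6 and Pd5 from the start. How do the donors arrange themselves around palladium? Around Pd5, C2 faces P1 and O8 faces C7 at the transition state. The bonds at the travelling carbon carry the event. Pd5-C2 is 2.31 Å in the form it leaves, 2.13 Å at the transition state and 2.05 Å in the form it reaches, and C2-B6 is 1.67 Å in the form it leaves and 1.99 Å in the transition state. What does the angle at that bridging carbon do? The angle Pd5-C2-B6 is 84° in the form it leaves and 79° in the transition state. Does the link from boron to O8 keep pace? At the transition state B6-O8 measures 1.47 Å; it is 1.55 Å in the form it leaves and 1.41 Å in the form it reaches. What becomes of the geometry at boron? The total of the angles between the oxygens at B6 moves from 329° through 343° at the saddle to 360°. How does the bond to C7 fare while the thiophene arrives? At the saddle point Pd5-C7 stands at 1.97 Å; it is 1.98 Å in the form it leaves and 1.96 Å in the form it reaches. Does the line through the metal from C7 to O8 hold? The angle C7-Pd5-O8 passes from 169° through 165° in the transition state to 162°. Does the hydroxyl hydrogen on boron find the acetate on the sugar ring? The contact H3···O4 goes from 3.6 Å through 2.4 Å at the saddle to 2.2 Å. The potential approximates ωB97M-V with def2-TZVPD. The energies come from the same treatment, taken along the path. The scale is gas-phase electronic energy, from the starting form. The path passes through a saddle point 7.2 kcal/mol above the start. The path began from one initial conformer. The end lies 3.3 kcal/mol below the start, which leaves 10.5 kcal/mol for the reverse step.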